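How high is the barrier when this aryl ring meets rhodium? The drawing sets out the step.

`[Rh+2:1]<-1<-2<-3<-4(<-[n:5]5c(-c6[cH:4]c(O)ccc6)cc(C(O)=O)c6cnn(c56)Cc5ccncc5)([O:6]C(C)=[O:3])<-[cH]5[cH]1[cH-]4[cH]3[cH]25>>[Rh+2:1]<-1<-2<-3<-4<-5([c:4]6c(O)cccc6-c6[n:5]5c5n(ncc5c(C(O)=O)c6)Cc5ccncc5)(<-[O:6]=C([OH:3])C)<-[cH]5[cH]4[cH]1[cH-]2[cH]53`

What happens here is a carbon-hydrogen cleavage at rhodium in which a bound carboxylate takes the hydrogen. In the drawing Rh1-C4 and H4-O3 form while C4-H4 breaks. The neural network potential OrbMol v2 gave both geometries and energies. At the start Rh1 carries cyclopentadienyl and acetate. The ring nitrogen N5 is bonded to Rh1 as well, the acetate holds on through O6, and O3 stands free. C4 sits between the carbon joining the two ring systems and the carbon bearing the hydroxyl group. The drawing leaves it out, but at the start C4 is in contact with Rh1. The whole holds a single positive charge in all, and no counterion was included. Opening the carboxylate chelate comes before this step and is not in the barrier.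

The forecaster had the kind of step, the drawing and a short note on the start, and no number. It reasoned that the start was already a close-contact complex, with much of the cost of opening a site and bringing the arene to the metal paid, so the barrier should be moderate rather than the larger value of a fully chelated acetate. It pictured O3 reaching H4 through a compact ring of atoms while the electrophilic metal acidified the bond to H4, in a concerted, early-to-middle proton transfer. At the transition state it put the bond from metal to C4 nearly formed, only slightly longer than the final bond, and the bond from C4 to H4 clearly stretched, with H4 about midway to O3. It judged that the cyclopentadienyl ring imposed little crowding, that the neighbouring hydroxyl helped by withdrawing electrons, and that the substituted nitrogen ring added some strain to the forming metal ring. For the end it weighed acetic acid held through its carbonyl oxygen, a weaker donor than acetate, against the strong rhodium-aryl bond, and settled on near-thermoneutral energetics, slightly downhill.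

OrbMol v2 aims to copy ωB97M-V/def2-TZVPD, and a small network trained at this level on similar steps corrected its electronic energies. The electronic energies include no zero-point energy, while a hydrogen moves in this step. Counting starts at the starting form, with gas-phase electronic energy. The forward step costs a climb of 3.3 kcal/mol to the saddle point. The path began from one initial conformer. The forecast of 11.0 kcal/mol for the barrier was 7.7 kcal/mol too high. The step ends 17.3 kcal/mol below its start, which leaves 20.6 kcal/mol for the reverse step. On the end minus the start the forecaster gave -2.0 kcal/mol, which is 15.3 kcal/mol too high.

Now the geometry. At the start Rh1-C4 is 2.39 Å, at the transition state 2.18 Å, at the end 2.02 Å. On Rh1-C4 in the transition state the forecaster said 2.17 Å, which is 0.01 Å too short. C4-H4 is 1.09 Å at the start and 1.24 Å in the transition structure. The guess for C4-H4 at the saddle, 1.34 Å, came out 0.10 Å too long. H4-O3 is 1.42 Å in the transition structure and 0.98 Å at the end. At the transition state the angle C4-H4-O3 comes to 174°. The other contacts at the metal complete the picture. At the start Rh1-O6 is 2.03 Å, at the transition state 2.06 Å, at the end 2.14 Å. Rh1-N5 runs from 2.13 Å through 2.13 Å at the saddle to 2.12 Å. The angle N5-Rh1-C4 is 77° in the transition state and 78° at the end.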